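On seeing `CO[C@H](N)C(C)(C)O` next to `COC(C)(C)[C@H](N)O`, the forecaster thought of a swap of two oxygen groups between neighbouring carbons. The labelled reaction is `C[O:8][C@H:3](N)[C:9](C)(C)[OH:5]>>C[O:8][C:9](C)(C)[C@H:3](N)[OH:5]`. C3 carries the methoxy oxygen O8 and an amino group; C9 carries the hydroxyl oxygen O5 and two methyl groups. In the product the oxygens have changed places: C9-O8 forms and C3-O5 forms, while C9-O5 breaks and C3-O8 breaks. The four reacting atoms make up a ring of four atoms at the transition state.

The forecaster reasoned that such a swap should be costly, since both carbons would have to take on some positive character while both oxygens bridge between them in a small ring. It reasoned that the amino group on C3 and the two methyl groups on C9 should ease that cost. The barrier was therefore expected to be high but eased by these groups. The forecaster judged the two sides to be about equal in stability, so that nothing would pull the transition state toward either side. It expected a balanced bridging of O8, with the breaking C3-O8 stretched and the forming C9-O8 slightly longer than that. The forecaster argued that the tertiary carbon should keep the incoming methoxy oxygen somewhat further off.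

Now to the geometry of the saddle point itself. The calculation gives C9-O8 at 2.06 Å and C3-O5 at 2.03 Å and C9-O5 at 1.98 Å and C3-O8 at 2.13 Å at the transition state. For O8, the oxygen on which the forecaster committed itself, the two distances to compare are those to C9 and to C3, and both stand in that list. The guess that C9-O8 would be slightly longer than C3-O8 did not hold: it is the shorter of the two. For the two breaking bonds the calculation finds that C3-O8 at the transition state, 2.13 Å, is longer than C9-O5, 1.98 Å.

Distances are one reading; the bonding is another. A word on terms: by bond order is meant the Wiberg bond order in the IAO basis, by charge the IAO charge, at B3LYP-D3(BJ)/def2-SVP on the data set's geometries. On how far each forming bond has changed: C9-O8 has made 32% of its change in bond order at the transition state, and C3-O5 has made 30% of its change in bond order. On the breaking bonds: C9-O5 has made 64% of its change in bond order, and C3-O8 has made 81% of its change in bond order. Over the whole ring, on average the four forming and breaking bonds stand at 52% of their change in bond order. The calculation also gives a synchronicity of 0.73 at the transition state. The charges answer the question of how positive the carbons are: the calculation gives C9 with a charge of 0.27 e at the transition state and C3 with a charge of 0.20 e. The bridging oxygens show O5 with a charge of -0.70 e and O8 with a charge of -0.62 e.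

What remains is the height of the climb. For the energies, the level is B3LYP-D3/TZVP in the gas phase and the energies are given in electronic energy, unless something else is named; a barrier is counted from the reactant as the data set optimised it on its own. Bond orders and charges are ours, at B3LYP-D3(BJ)/def2-SVP on the geometries of the RGD1 data set; the energies are that set's own, at B3LYP-D3/TZVP; the set assigned the saddle point to this reaction with a trained classifier, and it reports no path followed from it at a DFT level. The calculation gives a barrier in electronic energy at B3LYP-D3/TZVP in the gas phase (above the reactant as the data set optimised it on its own) that comes to 68.6 kcal/mol. For the balance between the two sides it gives a reaction energy of -1.1 kcal/mol in electronic energy at B3LYP-D3/TZVP in the gas phase (between the molecules of the two sides, each as the data set optimised it on its own). For the way back it gives a reverse barrier in electronic energy at B3LYP-D3/TZVP in the gas phase (above the product as the data set optimised it on its own) that comes to 69.7 kcal/mol.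

The verdicts follow item by item. On the barrier: the blind forecast of 46.0 kcal/mol for the barrier in electronic energy at B3LYP-D3/TZVP in the gas phase (above the reactant as the data set optimised it on its own) came out 22.6 kcal/mol too low. On the forming bond to O8: the blind forecast of 2.08 Å for C9-O8 at the transition state came out 0.02 Å too long, which counts as a hit. On the breaking bond to O8: the forecast of 2.00 Å for C3-O8 came out 0.13 Å too short, which counts as a hit. On the position of the saddle point: the blind forecast that the transition state would be central holds: the transition state is central.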